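Look at the drawing with me: `[Au+:1]<-1(<-[P:2](C(C)C)(C(C)C)C(C)C)<-[C:5](c2cn([C@H]3[C@H](O)[C@@](O)([C@H](O)[C@H](O3)CO)C#N)c(=O)nc2[NH2:3])#[C:4]1C>>[Au:1](<-[P:2](C(C)C)(C(C)C)C(C)C)[C:5]1=[C:4](C)[NH2+:3]c2c1cn(c(=O)n2)[C@@H]1O[C@H](CO)[C@H]([C@](C#N)(O)[C@H]1O)O`

You begin at the far end, at a six-membered ring with one oxygen that carries hydroxyl groups, a nitrile and a hydroxymethyl arm. One carbon of that ring is bonded to a nitrogen of a pyrimidinone. On the pyrimidinone, the ring carbon bonded to the amino nitrogen N3 stands next to the ring carbon bonded to C5. C5 and C4 are the alkyne carbons, C4 carries a methyl group, and together they hold Au1 side-on. What else sits on the metal? At the start Au1 holds triisopropylphosphine. What kind of step is this? The step is the attack of an ortho heteroatom on an aryl alkyne bound to gold. By the drawing, C4-N3 forms, and Au1-C4 breaks. A neural network potential named OrbMol v2 gave the coordinates and energies. The complex is a singly charged cation, treated without a counterion.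

The forecaster had the structures, the type of step, the method and a remark on the start, and no number. The forecaster took the trialkylphosphine for a strong donor that left gold a softer acid, able to activate the alkyne adequately but not fiercely, with its isopropyl groups too far from the forming ring to add much strain. The forecaster judged N3 a poor nucleophile, its electrons shared with an electron-poor pyrimidinone ring, and reasoned that the endo closure forced it to reach the far carbon, C4, across a tight five-membered arrangement while the alkyne bent. The methyl on C4 promised a little help by stabilising positive charge there as gold slipped toward C5, and the barrier was judged moderate, somewhat above that of a simple aniline. Turning an alkyne pi bond into a carbon-nitrogen sigma bond and a strong gold-vinyl bond seemed favourable, and the forecaster mistakenly thought the fused ring stood to gain some aromatic character, though N3 is left with no lone pair and the new ring is not aromatic. Against that, the product concentrated charge on an acidic ammonium nitrogen with nothing around it to relieve it, and the forecaster settled on a slight release of energy. With that little driving force, the saddle point was placed fairly central to slightly late, with gold slipping onto one carbon.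

Now you turn to the calculation. OrbMol v2 aims to copy ωB97M-V/def2-TZVPD, and a small network trained at that level on similar steps corrected its electronic energies. The electronic energies hold no zero-point energy. Gas-phase electronic energy is meant, counted from the starting form. How tall is the climb? The path crosses a 20.4 kcal/mol barrier. The path was followed from a single initial conformer. The second minimum sits 1.9 kcal/mol above the first. From there you read off 18.5 kcal/mol for the reverse step.

What does the top look like? C4-N3 is 2.23 Å at the top and 1.52 Å at the finish. Au1-C4 goes from 2.29 Å through 2.85 Å at the top to 3.09 Å. Au1-C5 measures 2.10 Å at the top, against 2.27 Å at the outset and 2.07 Å at the finish. C5-C4 runs from 1.23 Å at the outset to 1.27 Å at the top and to 1.34 Å at the finish. The angle Au1-C5-C4 reads 114° at the top, against 75° at the outset and 129° at the finish. The angle P2-Au1-C5 passes from 174° at the top to 177° at the finish.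

How did the forecast fare? The forecast of 20.0 kcal/mol for the barrier ended up 0.4 kcal/mol too low. For end minus start the forecast was -4.0 kcal/mol, 5.9 kcal/mol too low. The guess for C4-N3 in the transition state, 1.98 Å, came out 0.25 Å too short. For Au1-C4 in the transition state the forecast came to 2.80 Å, 0.05 Å too short.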